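In `C/[N:3]=[CH:4]/[O:5][c:6]1ccc(F)cn1>>C[N:3]([CH:4]=[O:5])[c:6]1ccc(F)cn1`, the bond to make is C6-N3 and the bond to break is C6-O5. As drawn, from left to right, this step is a Chapman rearrangement.

The reactant is an aryl imidate, and its reacting atoms lie along an open chain that runs from the ring carbon C6 through O5 and C4 to N3. C6 belongs to a pyridine ring, a six-membered ring with one nitrogen, and that ring nitrogen stands directly next to C6. A fluorine sits on the ring carbon across the ring from C6, three bonds away in either direction around the ring. O5 carries two single bonds, one to C6 and one to C4. C4 bears one hydrogen and is joined to N3 by a double bond. N3 bears a methyl group and, in the reactant, has no bond to the ring.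

The ring carbon C6 has to exchange its oxygen for a nitrogen, and that nitrogen is the far end of the same chain. In the same step, O5-C4 rises to a double bond and C4-N3 drops to a single bond. The methyl group stays on N3, the hydrogen stays on C4, and the fluorine stays on its ring carbon. The pyridine ring stays whole.

The product, `C[N:3]([CH:4]=[O:5])[c:6]1ccc(F)cn1`, is a formamide: the new bond ties N3 to the ring at C6, N3 now bears the methyl group, C4 and C6, and O5 is the carbonyl oxygen on C4.

Counted from the reactant at its lowest located minimum: electronic energies, gas phase, geometries from B3LYP-D3(BJ)/def2-SVP throughout. The barrier of this step: 41.5 kcal/mol at B3LYP/def2-SVP; 41.1 kcal/mol at B3LYP-D3(BJ)/def2-SVP; the move, -0.4 kcal/mol. Eight of ten of the 102 steps of its class computed alike show a move between -1.2 kcal/mol and +0.2 kcal/mol, with a median of -0.3 kcal/mol: this step lies inside that span. A small median move, -0.3 kcal/mol: on a next step of this class computed alike allow for 0.9 kcal/mol around the barrier at B3LYP/def2-SVP with the median added: so near the sum came to the barrier at B3LYP-D3(BJ)/def2-SVP in eight of ten or more of these steps. For this step the sum is 41.2 kcal/mol and the barrier at B3LYP-D3(BJ)/def2-SVP 41.1 kcal/mol: 0.1 kcal/mol apart, within the allowance.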